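What can be read off the drawing before any energy is asked for? Take the reaction as drawn: `C[N+:1](C)([C@@H:8](c1ccncc1)[CH:2]=[CH2:3])[O-:5]>>C[N:1](C)[O:5][CH2:3]/[CH:2]=[CH:8]\c1ccncc1`. On the left, N1 bears a formal positive charge and is bonded to two methyl groups, to O5 with its formal negative charge, and to C8. C8 carries a 4-pyridyl ring and the vinyl unit made of C2 and C3. Across the arrow C3-O5 forms and C8-N1 breaks, while C2-C8 rises to a double bond and C3-C2 drops to a single bond. The partner for comparison is `[CH2:3]=[CH:2][C@H:8](C(C)C)[N+:1](C)(C)[O-:5]`, identical except for an isopropyl group on C8 in place of the ring. The one change sits on C8, an atom at one end of the breaking bond and directly bonded to C2.

Does a group in that position touch the barrier, and in which direction? From the structures one would expect C8 to develop a p-orbital as its bond to N1 goes. A ring that can conjugate with that orbital should stabilise the transition state, and an electron-poor pyridyl ring should do this well. The conjugation of the product should also be partly felt at the transition state. The forecaster reasoned that an isopropyl group would offer only weak help. The forecaster concluded that the 4-pyridyl member would have the lower barrier. It guessed a size for the gap.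

Here the level is ωB97M-V/def2-TZVP//B3LYP-D3(BJ)/def2-SVP in the gas phase, energies are told in electronic energy and a barrier is measured from the reactant at its lowest located minimum, save where something else is named. On the direction, the blind forecast that the 4-pyridyl member would have the lower barrier holds: the barrier in electronic energy above the reactant at its lowest located minimum at ωB97M-V/def2-TZVP//B3LYP-D3(BJ)/def2-SVP in the gas phase for the isopropyl member, 25.3 kcal/mol, is higher than that for the 4-pyridyl member, 21.9 kcal/mol. The blind forecast of 3.0 kcal/mol for the gap by which the 4-pyridyl member would lie below the other, both barriers taken in electronic energy above the reactant at its lowest located minimum at ωB97M-V/def2-TZVP//B3LYP-D3(BJ)/def2-SVP in the gas phase, came out 0.4 kcal/mol too small, which counts as a hit. What does the swap at C8 do to the barrier? The barrier in electronic energy above the reactant at its lowest located minimum at ωB97M-V/def2-TZVP//B3LYP-D3(BJ)/def2-SVP in the gas phase of the 4-pyridyl member lies 3.4 kcal/mol below that of the isopropyl member.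

What has to be known next is how the bonds and charges stand at each transition state. By bond order is meant the Wiberg bond order in the IAO basis, by charge the IAO charge, at B3LYP-D3(BJ)/def2-SVP. Which of the two drawn bonds has moved further in each member? At the transition state of the 4-pyridyl member, C8-N1 is further along than C3-O5, and at the transition state of the isopropyl member, C8-N1 is further along than C3-O5. How evenly do the two bonds change? The synchronicity at the transition state of the isopropyl member, 0.56, is larger than that at the transition state of the 4-pyridyl member, 0.36. How far have they come? The mean share of their change in bond order that the two forming and breaking bonds have made at the transition state of the 4-pyridyl member, 32%, is smaller than that at the transition state of the isopropyl member, 40%, and the transition state is early in both members.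

Where does the step end? The reaction energy in electronic energy between the reactant and the product, each at its lowest located minimum at ωB97M-V/def2-TZVP//B3LYP-D3(BJ)/def2-SVP in the gas phase for the isopropyl member, -14.2 kcal/mol, and that for the 4-pyridyl member, -13.7 kcal/mol, are about the same. What do the two barriers look like at the geometry's own level? The barrier in electronic energy above the reactant at its lowest located minimum at B3LYP-D3(BJ)/def2-SVP in the gas phase for the 4-pyridyl member, 10.5 kcal/mol, is lower than that for the isopropyl member, 15.0 kcal/mol.

Now the reacting atoms, one at a time. Take C8, which carries the varied group: the charge on C8 at the transition state of the 4-pyridyl member, -0.13 e, is more negative than that at the transition state of the isopropyl member, -0.10 e. At C3, the charge on C3 at the transition state of the isopropyl member, -0.21 e, is more positive than that at the transition state of the 4-pyridyl member, -0.24 e. The charge on O5 at the transition state of the isopropyl member, -0.49 e, and that at the transition state of the 4-pyridyl member, -0.49 e, are about the same. At N1, the other end of the breaking bond, the charge on N1 at the transition state of the 4-pyridyl member, 0.23 e, is more positive than that at the transition state of the isopropyl member, 0.18 e. Does the charge on N1 go along with the barrier here?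

In this pair the lower barrier in electronic energy above the reactant at its lowest located minimum at ωB97M-V/def2-TZVP//B3LYP-D3(BJ)/def2-SVP in the gas phase goes with the more positive charge on N1 at the transition state.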